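Question: starting from the two partners drawn below, what does the path of this step look like, and how high is its barrier?

As drawn, the reaction is `C/[N+:3]([CH2-:7])=[CH:5]/[C:9](C)=O.FC(F)[C:4]#[CH:2]>>C[N:3]1[CH2:7][C:4](C(F)F)=[CH:2][C@H:5]1[C:9](C)=O`. In the azomethine ylide `[CH2-:7]/[N+:3](C)=[CH:5]\[C:9](C)=O`, N3 carries a methyl group and a formal positive charge, and it stands between two carbon atoms. C7 is a methylene end with a formal negative charge. C5 bears one hydrogen and an acetyl group, attached through C9, and it is joined to N3 by a double bond. In the alkyne `[CH:2]#[C:4]C(F)F`, C4 bears the difluoromethyl group and C2 bears one hydrogen, and these two atoms are joined by a triple bond. As drawn, from left to right, this step is a 1,3-dipolar cycloaddition of an azomethine ylide to an alkyne.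

Two bonds form: C5-C2 and C7-C4. C5 links to the alkyne carbon that bears the hydrogen, and C7 links to the alkyne carbon that bears the difluoromethyl group. The product `C[C:9](=O)[C@@H:5]1[CH:2]=[C:4](C(F)F)[CH2:7][N:3]1C` holds a five-membered ring with one nitrogen atom in it, and the acetyl group stands on a ring carbon that is a stereocentre. The left side of the drawing shows C2-C4 as a triple bond, and the right side shows it as a double bond, while N3-C5 drops from a double bond to a single bond.

From here on the numbers come from the calculation. For all that follows, here the level is B3LYP-D3(BJ)/def2-SVP in the gas phase, energies are told in electronic energy and a barrier is measured from the complex of the two partners, save where something else is named. Also, by bond order is meant the Wiberg bond order in the IAO basis, by charge the IAO charge.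

The atoms to watch are C5 and C2 in one pair, C7 and C4 in the other. Once 2% of the stretch of the path in which the bonds change lies behind, the electronic energy at B3LYP-D3(BJ)/def2-SVP in the gas phase has come to 3.5 kcal/mol above the complex of the two partners; C5-C2 measures 2.75 Å (bond order 0.07), C7-C4 measures 2.75 Å (0.07).

Where does the transition state lie on this path? The transition state comes at 29% of the stretch of the path in which the bonds change.

How far have the bond changes come there? Judged by how far the bond changes have come at the transition state, 21% on average (under 40% early, over 60% late), the transition state is early; the per cent of the stretch says where it lies on the way, which is another measure.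

How high is the barrier? The climb comes out as a 6.3 kcal/mol barrier in electronic energy above the complex of the two partners at B3LYP-D3(BJ)/def2-SVP in the gas phase. Beside it the calculation puts a 7.4 kcal/mol barrier in electronic energy above the complex of the two partners at ωB97M-V/def2-TZVP//B3LYP-D3(BJ)/def2-SVP in the gas phase.

The path has a single stage.

Now the new bonds C5-C2 and C7-C4 once more, on the other side of the transition state. Once 99% of the stretch of the path in which the bonds change lies behind, the electronic energy at B3LYP-D3(BJ)/def2-SVP in the gas phase has come to 49.0 kcal/mol below the complex of the two partners; C5-C2 measures 1.57 Å (bond order 0.95), C7-C4 measures 1.54 Å (0.97).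

At 99% of that stretch the path is not yet at its end: the energy there lies 14.6 kcal/mol above the minimum at the product end of the path. The whole step has a reaction energy of -63.6 kcal/mol in electronic energy between the minima at the two ends of the path at B3LYP-D3(BJ)/def2-SVP in the gas phase.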